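`COc1ccc([C:5]2=[C:9](Cl)[C@@H:4]3CC[C@H:6]2[C:8]3=[O:1])cc1`

Two bonds have to break, C4-C8 and C6-C8, and no new bond joins atoms that were apart. I write the step down: `COc1ccc([C:5]2=[C:9](Cl)[C@@H:4]3CC[C@H:6]2[C:8]3=[O:1])cc1>>COc1ccc([C:5]2=[CH:6]CC[CH:4]=[C:9]2Cl)cc1.[C-:8]#[O+:1]`. 

The step drawn here, read from left to right, is a cheletropic loss of carbon monoxide from a cyclic ketone to a diene.

Now I read the drawing. C8 carries O1 and bridges C4 and C6. C5 bears the methoxyphenyl ring and C9 bears chlorine. The six-membered carbon ring holds C4, C9, C5, C6 and two methylene carbons. Take C8 and O1 away, and that ring has to rearrange its bonds. C4-C9 rises to a double bond. C5-C6 rises to a double bond. C9-C5 drops to a single bond. C8-O1 ends as the triple bond of carbon monoxide. That gives me the chlorinated diene on the right.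

The saddle point and the minima on both sides were optimised at B3LYP-D3(BJ)/def2-SVP in gas phase. Every other level is a single point on those structures. So I have three questions. How high is the saddle point above the reactant? What does each further level give for that same saddle point? What happens to the energy between the two sides?

I fix my convention now: energies are given in electronic energy at B3LYP-D3(BJ)/def2-SVP in the gas phase and a barrier is counted from the reactant at its lowest located minimum, unless something else is named.

I start with the level that produced the structures. The calculation has a barrier that comes to 37.2 kcal/mol in electronic energy above the reactant at its lowest located minimum at B3LYP-D3(BJ)/def2-SVP in the gas phase. Next on my list comes a barrier that comes to 36.5 kcal/mol in electronic energy above the reactant at its lowest located minimum at B3LYP/6-31G(d)//B3LYP-D3(BJ)/def2-SVP in the gas phase. I change the name again and find a barrier that comes to 37.2 kcal/mol in electronic energy above the reactant at its lowest located minimum at M06-2X/def2-TZVP//B3LYP-D3(BJ)/def2-SVP in the gas phase. The final single point brings a barrier that comes to 41.8 kcal/mol in electronic energy above the reactant at its lowest located minimum at ωB97X-D/6-311+G(d,p)//B3LYP-D3(BJ)/def2-SVP in the gas phase.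

Now I turn to the two ends of the step, in the same sequence. I begin with a 14.3 kcal/mol reaction energy in electronic energy between the separate, relaxed molecules of the two sides at B3LYP-D3(BJ)/def2-SVP in the gas phase. I write down a 10.0 kcal/mol reaction energy in electronic energy between the separate, relaxed molecules of the two sides at B3LYP/6-31G(d)//B3LYP-D3(BJ)/def2-SVP in the gas phase beside it. Then I note a 7.8 kcal/mol reaction energy in electronic energy between the separate, relaxed molecules of the two sides at M06-2X/def2-TZVP//B3LYP-D3(BJ)/def2-SVP in the gas phase. My list closes with a 13.1 kcal/mol reaction energy in electronic energy between the separate, relaxed molecules of the two sides at ωB97X-D/6-311+G(d,p)//B3LYP-D3(BJ)/def2-SVP in the gas phase.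

One job remains: the shift of each barrier, level by level. I keep the sequence. To begin, set against B3LYP-D3(BJ)/def2-SVP, B3LYP/6-31G(d)//B3LYP-D3(BJ)/def2-SVP moves the barrier, counted from the reactant at its lowest located minimum, by 0.7 kcal/mol: the two values count as about the same; both barriers are in electronic energy in the gas phase. Next, set against B3LYP-D3(BJ)/def2-SVP, M06-2X/def2-TZVP//B3LYP-D3(BJ)/def2-SVP moves the barrier, counted from the reactant at its lowest located minimum, by 0.0 kcal/mol: the two values count as about the same; both barriers are in electronic energy in the gas phase. Finally, set against B3LYP-D3(BJ)/def2-SVP, ωB97X-D/6-311+G(d,p)//B3LYP-D3(BJ)/def2-SVP raises the barrier, counted from the reactant at its lowest located minimum, by 4.6 kcal/mol; both barriers are in electronic energy in the gas phase.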